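The one bond that must break in `C[C@@:3]1(c2ccncc2)[CH:5]=[CH:8][C:1]1=O>>C/[C:3](c1ccncc1)=[CH:5]/[CH:8]=[C:1]=O` is C1-C3, the link between the carbonyl carbon and the ring carbon that carries the methyl group and the pyridine ring. No bond is drawn as forming between atoms that were apart. The reactant holds a ring of four carbon atoms beside the pyridine ring; the product keeps the pyridine ring alone. In the drawing, C8-C5 drops to a single bond, C1-C8 rises to a double bond and C5-C3 rises to a double bond. The carbon-oxygen double bond stands on both sides, and C1 ends up between two double bonds.

As drawn, from left to right, this step is an electrocyclic ring opening of a cyclobutenone to a vinylketene.

What stays open is a matter of numbers. How high does the saddle point between these two structures lie? Does that height stay put from one level of theory to another on unchanged geometries? How far does a continuum of solvent move it? Where does the product end of the path lie?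

Any height needs a stated convention, and here what follows is electronic energy at ωB97M-V/def2-TZVP on geometries from B3LYP-D3(BJ)/def2-SVP in the gas phase wherever nothing else is named, with each barrier counted from the minimum at the reactant end of the path. The calculation finds a 27.5 kcal/mol barrier in electronic energy above the minimum at the reactant end of the path at ωB97M-V/def2-TZVP//B3LYP-D3(BJ)/def2-SVP in the gas phase.

That figure is one of several correct answers for this one saddle point. Holding the saddle point and both minima fixed and exchanging only the method of the energy yields a row of them. Side by side, the barrier in electronic energy above the minimum at the reactant end of the path in the gas phase, always with the saddle point and the minima on both sides as optimised at B3LYP-D3(BJ)/def2-SVP, comes to 23.4 kcal/mol at B3LYP-D3(BJ)/def2-SVP, 26.6 kcal/mol at M06-2X/6-311+G(d,p), 27.6 kcal/mol at M06-2X/6-31G(d), 26.1 kcal/mol at M06-2X/def2-TZVP and 27.5 kcal/mol at ωB97M-V/def2-TZVP.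

The first entry in that row belongs to the method of the geometries themselves, and it serves as the reference for three shifts. In the first comparison, in electronic energy in the gas phase, the change from B3LYP-D3(BJ)/def2-SVP to M06-2X/6-311+G(d,p)//B3LYP-D3(BJ)/def2-SVP raises the barrier, counted from the minimum at the reactant end of the path, by 3.2 kcal/mol. In the second, in electronic energy in the gas phase, the change from B3LYP-D3(BJ)/def2-SVP to M06-2X/6-31G(d)//B3LYP-D3(BJ)/def2-SVP raises the barrier, counted from the minimum at the reactant end of the path, by 4.2 kcal/mol. In the third, in electronic energy in the gas phase, the change from B3LYP-D3(BJ)/def2-SVP to M06-2X/def2-TZVP//B3LYP-D3(BJ)/def2-SVP raises the barrier, counted from the minimum at the reactant end of the path, by 2.7 kcal/mol.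

The medium is the other setting varied for this saddle point, in four comparisons. The first brings in a continuum: going from the gas phase to a conductor-like polarizable continuum model of acetonitrile at B3LYP-D3(BJ)/def2-SVP, in electronic energy, moves the barrier, counted from the minimum at the reactant end of the path, by 0.4 kcal/mol, which counts as about the same. The second stays with that solvent: going from the gas phase to the SMD (solvation model based on density) continuum model of acetonitrile at B3LYP-D3(BJ)/def2-SVP, in electronic energy, moves the barrier, counted from the minimum at the reactant end of the path, by 0.5 kcal/mol, which counts as about the same. The third turns to the other solvent: going from the gas phase to a conductor-like polarizable continuum model of toluene at B3LYP-D3(BJ)/def2-SVP, in electronic energy, moves the barrier, counted from the minimum at the reactant end of the path, by 0.3 kcal/mol, which counts as about the same. The fourth stays with that solvent as well: going from the gas phase to the SMD (solvation model based on density) continuum model of toluene at B3LYP-D3(BJ)/def2-SVP, in electronic energy, moves the barrier, counted from the minimum at the reactant end of the path, by 0.4 kcal/mol, which counts as about the same.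

That leaves the two ends of the path, the closed ring and the open chain. The calculation assigns the step a reaction energy of -7.3 kcal/mol in electronic energy between the minima at the two ends of the path at B3LYP-D3(BJ)/def2-SVP in the gas phase. The step has a reaction energy of -3.7 kcal/mol in electronic energy between the minima at the two ends of the path at ωB97M-V/def2-TZVP//B3LYP-D3(BJ)/def2-SVP in the gas phase.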